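Which bonds have to be made and broken in `COc1cccc([N+:3]([CH-:1][C:9](C)=[CH2:2])=[CH2:6])c1>>COc1cccc([N:3]2[CH:1]=[C:9](C)[CH2:2][CH2:6]2)c1`? As drawn, from left to right, this step is a 1,5-electrocyclisation of a C-vinyl azomethine ylide.

C6-C2 is the one new bond, and it forms between the two methylene ends. No bond breaks outright, and no pair of bonded atoms parts. N3-C6 drops to a single bond, C9-C2 drops to a single bond, and C1-C9 rises to a double bond.

What is the molecule on the left? It is an ylide with a formal positive charge on N3 and a formal negative charge on C1, its direct neighbour. N3 has three partners: C6 by a double bond, C1 by a single bond, and a benzene ring that carries a methoxy group meta to N3.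

What is the molecule on the right? It is neutral, and besides the benzene ring it contains one five-membered ring. That ring runs from N3 through C1, C9, C2 and C6 back to N3.

What sits at the reacting atoms? C6 and C2 each carry two hydrogens. C1 carries one hydrogen, and C9 carries a methyl group.

A reaction energy is the difference between the reactant and the product, each at its lowest located minimum; the energies are electronic, in the gas phase; one set of geometries, optimised at B3LYP-D3(BJ)/def2-SVP, serves both levels. This step's reaction energy is -47.7 kcal/mol at M06-2X/def2-TZVP and -49.9 kcal/mol at ωB97M-V/def2-TZVP: the reaction energy shifts by -2.2 kcal/mol. Among the 124 steps counted for this class, the same change of level shifts the reaction energy by -3.5 kcal/mol in the median, by -4.4 kcal/mol to -2.1 kcal/mol in eight of ten; this step, one of those counted, lies inside that span. With a further step of this class in hand, take 3.5 kcal/mol off its reaction energy at M06-2X/def2-TZVP to estimate the one at ωB97M-V/def2-TZVP, give or take 1.4 kcal/mol (how far that span reaches from its median); that margin is on the change of level alone. This step by the rule: -47.7 kcal/mol less 3.5 kcal/mol comes to -51.2 kcal/mol, against -49.9 kcal/mol at ωB97M-V/def2-TZVP, 1.3 kcal/mol away, inside the margin.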